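Two groups mark the reaction as drawn, `Fc1cc(F)cc([C:3]2=[CH:4][CH:7]=[CH:9][C@@H:2]2[SiH3:1])c1>>Fc1cc(F)cc([C:3]2=[CH:2][C@@H:9]([SiH3:1])[CH:7]=[CH:4]2)c1`: a silyl group on C2, the one saturated carbon of a five-membered ring, and, on the neighbouring C3, a phenyl ring with two fluorine atoms, each meta to the point of attachment. As drawn, from left to right, this step is a [1,5]-sigmatropic shift of a silyl group around a cyclopentadiene ring. In the reactant, C2 bears Si1 and one hydrogen, and its ring neighbours are C3 and C9. C3 bears the aryl group and has a double bond to C4. C4 and C7 each bear one hydrogen and are joined by a single bond. C7 has a double bond to C9, and C9 bears one hydrogen. The ring therefore holds the double bonds C3-C4 and C7-C9, linked through the single bond C4-C7, and C2 stands between the outer ends of this diene, C3 and C9. The atom that receives the silyl group, C9, is a direct ring neighbour of C2 and carries no substituent other than its hydrogen. No bond of the aryl ring changes. At silicon, Si1-C2 breaks and the new bond Si1-C9 forms. Within the ring, C2-C3 rises to a double bond and C7-C4 rises to a double bond, while C9-C7 drops to a single bond and C4-C3 drops to a single bond. In the product, `Fc1cc(F)cc([C:3]2=[CH:2][C@@H:9]([SiH3:1])[CH:7]=[CH:4]2)c1`, C9 is the saturated ring carbon and bears Si1 and one hydrogen, and the new double bonds are C2-C3 and C4-C7. Gas phase, electronic energies, barriers from the reactant at its lowest located minimum; the geometries come from B3LYP-D3(BJ)/def2-SVP. The barrier of this step: 14.1 kcal/mol at B3LYP/def2-SVP; 14.5 kcal/mol at B3LYP-D3(BJ)/def2-SVP; the move, +0.4 kcal/mol. In its class, 212 steps computed alike, the same change comes to -0.4 kcal/mol in the median and to between -1.1 kcal/mol and +0.4 kcal/mol in eight of ten: this step lies at the upper edge of that span. A small median move, -0.4 kcal/mol: on a next step of this class computed alike allow for 0.8 kcal/mol around the barrier at B3LYP/def2-SVP with the median added: so near the sum came to the barrier at B3LYP-D3(BJ)/def2-SVP in eight of ten or more of these steps. On this step itself 14.1 kcal/mol with the median added gives 13.7 kcal/mol, 0.8 kcal/mol from the 14.5 kcal/mol at B3LYP-D3(BJ)/def2-SVP: within that allowance.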